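For the step `O=[C:3]=[C:7](Cl)Cl.C1COC([C:4]#[CH:6])O1>>O=[C:3]1[C:7](Cl)(Cl)[C:4](C2OCCO2)=[CH:6]1`, how far does the barrier differ from one level of theory to another?

Two bonds have to be made, C7-C4 and C3-C6. None has to be broken outright. C7-C3 drops to a single bond, and C6-C4, drawn triple in the alkyne, stands as a double bond in the product. The ketene carbon C3 keeps its oxygen, C7 keeps both chlorine atoms, C4 keeps the five-membered ring with two oxygen atoms, and C6 carries the terminal hydrogen. The new ring has four members: C3, C7, C4 and C6. The step drawn here, read from left to right, is a [2+2] cycloaddition of a ketene with an alkyne to a cyclobutenone.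

The saddle point and the minima on both sides were optimised at B3LYP-D3(BJ)/def2-SVP, and every other level here is a single point on those same structures. Two things are open. What does going from the geometry's own level to each other level do to the barrier? And how high is the barrier at each level, and what is the reaction energy there?

Unless the sentence names something else, read every energy as electronic energy at B3LYP-D3(BJ)/def2-SVP in the gas phase and every barrier as measured from the complex of the two partners.

The first level to take keeps the functional and changes the basis set. Set against B3LYP-D3(BJ)/def2-SVP, B3LYP-D3(BJ)/6-31G(d)//B3LYP-D3(BJ)/def2-SVP lowers the barrier, counted from the complex of the two partners, by 3.1 kcal/mol; both barriers are in electronic energy in the gas phase. Next come three levels that change both functional and basis set, taken by name. Set against B3LYP-D3(BJ)/def2-SVP, M06-2X/def2-TZVP//B3LYP-D3(BJ)/def2-SVP raises the barrier, counted from the complex of the two partners, by 2.8 kcal/mol; both barriers are in electronic energy in the gas phase. For the second of these three, set against B3LYP-D3(BJ)/def2-SVP, ωB97M-V/def2-TZVP//B3LYP-D3(BJ)/def2-SVP raises the barrier, counted from the complex of the two partners, by 3.4 kcal/mol; both barriers are in electronic energy in the gas phase. For the third, set against B3LYP-D3(BJ)/def2-SVP, ωB97X-D/def2-TZVP//B3LYP-D3(BJ)/def2-SVP raises the barrier, counted from the complex of the two partners, by 3.4 kcal/mol; both barriers are in electronic energy in the gas phase.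

With the shifts told, the barriers themselves remain. In the calculation, one set of structures, the saddle point and the minima on both sides as optimised at B3LYP-D3(BJ)/def2-SVP, gives a barrier in electronic energy above the complex of the two partners in the gas phase of 16.0 kcal/mol at B3LYP-D3(BJ)/def2-SVP, 12.9 kcal/mol at B3LYP-D3(BJ)/6-31G(d), 18.8 kcal/mol at M06-2X/def2-TZVP, 19.4 kcal/mol at ωB97M-V/def2-TZVP and 19.4 kcal/mol at ωB97X-D/def2-TZVP.

The remaining question is the reaction energy, taken over the same levels in the same order. The geometry's own level comes first, with a reaction energy of -53.3 kcal/mol in electronic energy between the minima at the two ends of the path at B3LYP-D3(BJ)/def2-SVP in the gas phase. The next single point gives a reaction energy of -56.7 kcal/mol in electronic energy between the minima at the two ends of the path at B3LYP-D3(BJ)/6-31G(d)//B3LYP-D3(BJ)/def2-SVP in the gas phase. After it stands a reaction energy of -50.1 kcal/mol in electronic energy between the minima at the two ends of the path at M06-2X/def2-TZVP//B3LYP-D3(BJ)/def2-SVP in the gas phase. The calculation then has a reaction energy of -53.2 kcal/mol in electronic energy between the minima at the two ends of the path at ωB97M-V/def2-TZVP//B3LYP-D3(BJ)/def2-SVP in the gas phase. The remaining level closes the series with a reaction energy of -53.8 kcal/mol in electronic energy between the minima at the two ends of the path at ωB97X-D/def2-TZVP//B3LYP-D3(BJ)/def2-SVP in the gas phase.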